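Shown `c1ccc([C:4]#[N+:2][CH2-:9])cc1.C[C:1]#[C:5]C=O>>C[C:1]1=[C:5](C=O)[C:4](c2ccccc2)=[N:2][CH2:9]1`, one would look straight at the methylene carbon C9 as the seat of the negative charge. As drawn, from left to right, this step is a 1,3-dipolar cycloaddition of a nitrile ylide to an alkyne. Partner A is `[CH2-:9][N+:2]#[C:4]c1ccccc1`, which bears N2, C4 and C9, and partner B is `C[C:1]#[C:5]C=O`, which bears C1 and C5. As drawn, C4-C5 and C9-C1 are the two new bonds. The product ring has five members. Partner A carries a phenyl group on C4 and a bare methylene on C9. Partner B carries a methyl group on C1 and an aldehyde group on C5.

The forecaster reasoned that C9 is the nucleophilic end of partner A. The forecaster judged C4 to be the more electrophilic end. The forecaster argued that the aldehyde pulls density from C5 and makes the remote carbon C1 the electrophilic site. The forecaster thought the methyl group on C1 would only mildly counteract this pull. The forecaster concluded that C9 with C1 would be the best matched pairing. It expected C9-C1 to be the short contact at the saddle point, and it expected C4-C5 to stay clearly longer. The forecaster reasoned that the phenyl group and the aldehyde group would hold C4 and C5 apart. The forecaster assumed that a very reactive dipole and a strongly activated alkyne should meet over a low barrier. It reasoned that the strong energy release of ring formation should push the transition state toward the reactant side, and it expected an early saddle point. It then guessed a figure for each forming distance and for the barrier.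

Now to the saddle point itself. At the methylene end, the optimised structure has C9-C1 at 2.28 Å at the transition state. The forecast of 2.25 Å for C9-C1 came out 0.03 Å too short, which counts as a hit. At the phenyl end, the calculation places C4-C5 at 2.66 Å. The forecast of 2.90 Å for C4-C5 came out 0.24 Å too long. For scale, the finished ring carries C4-C5 at 1.51 Å at the product end of the path and C9-C1 at 1.50 Å.

A chemist wants bonding as well as distance, and bond orders come next. The charges are IAO charges and the bond orders are of Wiberg's kind, in the IAO basis, at B3LYP-D3(BJ)/def2-SVP. The two new links show C4-C5 with a bond order of 0.11 at the transition state and C9-C1 with a bond order of 0.27. The bonds already in place show C5-C1 with a bond order of 2.48 and C9-N2 with a bond order of 1.41. Put as progress, C4-C5 has made 10% of its change in bond order, and C9-C1 has made 25% of its change in bond order. The two forming bonds have made 18% of their change in bond order on average. The same structure carries a synchronicity of 0.58 at the transition state. The blind forecast that the transition state would be early holds: the saddle point is early.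

On the orbital side, the calculation places the HOMO of partner A at -5.4 eV at B3LYP-D3(BJ)/def2-SVP and the LUMO of partner B at -1.8 eV at B3LYP-D3(BJ)/def2-SVP. The gap from the HOMO of partner B to the LUMO of partner A at B3LYP-D3(BJ)/def2-SVP, 5.8 eV, is larger than the gap from the HOMO of partner A to the LUMO of partner B at B3LYP-D3(BJ)/def2-SVP, 3.6 eV. Across the pair, partner A has given up 0.23 e of charge at the transition state, and partner B has taken up 0.23 e of charge at the transition state.

For the energies, unless something else is named, an energy here is an electronic energy at B3LYP-D3(BJ)/def2-TZVP on geometries from B3LYP-D3(BJ)/def2-SVP in the gas phase and a barrier is counted from the separated molecules. Getting partner A ready takes 10.0 kcal/mol of electronic energy to distort partner A into its transition-state shape at B3LYP-D3(BJ)/def2-SVP in the gas phase. Partner B asks for 6.7 kcal/mol of electronic energy to distort partner B into its transition-state shape at B3LYP-D3(BJ)/def2-SVP in the gas phase. Against that bill stands an electronic interaction energy of -18.2 kcal/mol between the two distorted partners at the transition state at B3LYP-D3(BJ)/def2-SVP in the gas phase. Over the whole step the calculation gives a reaction energy of -87.2 kcal/mol in electronic energy between the separate, relaxed molecules of the two sides at B3LYP-D3(BJ)/def2-TZVP//B3LYP-D3(BJ)/def2-SVP in the gas phase. The climb to the saddle point comes as a barrier that comes to 5.6 kcal/mol in electronic energy above the complex of the two partners at B3LYP-D3(BJ)/def2-TZVP//B3LYP-D3(BJ)/def2-SVP in the gas phase. Then there is the figure a bench chemist reaches for, a barrier that comes to 0.3 kcal/mol in electronic energy above the separated molecules at B3LYP-D3(BJ)/def2-TZVP//B3LYP-D3(BJ)/def2-SVP in the gas phase. The blind forecast of 7.0 kcal/mol for the barrier in electronic energy above the separated molecules at B3LYP-D3(BJ)/def2-TZVP//B3LYP-D3(BJ)/def2-SVP in the gas phase came out 6.7 kcal/mol too high. With the geometries unchanged, a better level, ωB97M-V/def2-TZVP, gives this step a reaction energy of -96.9 kcal/mol.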